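`C[SiH2:8][CH2:9]/[CH:4]=[CH:7]/c1ccc(F)cc1>>C[SiH2:8][C@H:7](c1ccc(F)cc1)[CH:4]=[CH2:9]` is the 4-fluorophenyl member and `CCC/[CH:7]=[CH:4]/[CH2:9][SiH2:8]C>>CCC[C@@H:7]([CH:4]=[CH2:9])[SiH2:8]C` is the propyl member. Read from left to right, both reactions drawn here are of one class: each is a 1,3-silyl shift of an allylsilane.

What stays the same in both: a silicon atom, Si8, carries one methyl group and two hydrogens and is bonded to the methylene carbon C9. C9 is bonded to C4, and C4 is joined to C7 by a double bond drawn trans. The bond changes are shared as well. The new bond Si8-C7 forms and Si8-C9 breaks. C4-C7 drops to a single bond, and C9-C4 rises to a double bond. The one group that differs sits directly on C7, an atom of the new silicon-carbon bond. In the 4-fluorophenyl member, C7 carries a benzene ring with fluorine para to the point of attachment. In the propyl member, C7 carries a straight chain of three carbons. In each product, C7 bears silicon, one hydrogen, the varied group and a vinyl group made of C4 and C9, with C9 as its terminal methylene. Si8 keeps its methyl group and two hydrogens, and each product is drawn with one defined configuration at C7.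

One set of geometries, from B3LYP-D3(BJ)/def2-SVP, serves both levels; electronic energy and the gas phase apply to every barrier here; either member's barrier starts from the reactant at its lowest located minimum; at 1.0 kcal/mol or less a gap counts as too close to call. The 4-fluorophenyl member comes to a barrier of 47.9 kcal/mol at B3LYP-D3(BJ)/def2-SVP, the propyl member to one of 52.5 kcal/mol; between the two lies a gap of 4.6 kcal/mol, the 4-fluorophenyl member being the lower. At B3LYP-D3(BJ)/def2-TZVP one finds a barrier of 46.6 kcal/mol for the 4-fluorophenyl member and of 51.1 kcal/mol for the propyl member, a gap of 4.5 kcal/mol with the 4-fluorophenyl member as the lower. Between B3LYP-D3(BJ)/def2-SVP and B3LYP-D3(BJ)/def2-TZVP the two barriers move by -1.3 kcal/mol (the 4-fluorophenyl member) and -1.4 kcal/mol (the propyl member): the gap (the propyl member's barrier less the 4-fluorophenyl member's) goes from +4.6 kcal/mol to +4.5 kcal/mol and so moves by 0.1 kcal/mol. For the 245 pairs counted in this class, which 186 reactions make up, a barrier's move has a median size of 1.3 kcal/mol, a gap's move one of 0.1 kcal/mol, and eight of ten gaps move by no more than 0.4 kcal/mol; where the gap is called at B3LYP-D3(BJ)/def2-SVP, in 158 pairs, the order holds at B3LYP-D3(BJ)/def2-TZVP in 149, turns in none and is too close to call in 9; the count takes in this pair too. As for a further pair of this class, take the gap at B3LYP-D3(BJ)/def2-SVP as the estimate of the gap at B3LYP-D3(BJ)/def2-TZVP, usually to within 0.4 kcal/mol; against a gap's 0.1 kcal/mol, a barrier's own median move is 1.3 kcal/mol: twice as much or more; how true either level is lies outside these numbers. Worked on this pair: a move of 0.1 kcal/mol, within the allowance of 0.4 kcal/mol; the order of the two holds, with the 4-fluorophenyl member the lower at B3LYP-D3(BJ)/def2-SVP as at B3LYP-D3(BJ)/def2-TZVP.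

How often such an estimate holds was counted on some computed cases of the class; for further cases it may hold less often.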